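How high is the barrier of this step, and how far does the number differ from one level of theory to the next?

Start with the drawing, because everything else hangs on it: `CC(C)O[C:8]1=[CH:1][C@@:2](C)([C:7](C)=O)[CH:5]=[CH:9]1>>CC(C)O[C:8]1=[CH:9][CH:5]=[C:2](C)[C@@H:1]1[C:7](C)=O`. On the left, C2 is a ring carbon with no hydrogen, and it carries a methyl group and an acetyl group, whose carbonyl carbon is C7. Its neighbour on one side is C1, which bears one hydrogen and is double-bonded to C8. C8 carries the isopropoxy group. On the other side of C2 stands C5, double-bonded to C9, and C9 is joined to C8, which closes a five-membered ring.

Now read the right side. C1 bears the acetyl group beside its hydrogen, and C2 keeps the methyl group. So C7-C1 forms and C7-C2 breaks. In the ring, C2-C5 rises to a double bond, and so does C8-C9. C1-C8 drops to a single bond, and so does C9-C5.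

The step drawn here, read from left to right, is a [1,5]-sigmatropic shift of an acyl group around a cyclopentadiene ring.

The saddle point and the minima on both sides were optimised at B3LYP-D3(BJ)/def2-SVP, and every other level here is a single point on those structures. Two questions are open. How high does the saddle point stand? And what does each further level give, set against the level of the geometry?

Energies need a convention, and here it is: unless something else is named, an energy here is an electronic energy at B3LYP-D3(BJ)/def2-SVP in the gas phase, and a barrier is counted from the reactant at its lowest located minimum. In the calculation, the shift has to pass a barrier in electronic energy above the reactant at its lowest located minimum at B3LYP-D3(BJ)/def2-SVP in the gas phase that comes to 27.5 kcal/mol. Between its two ends stands a -2.9 kcal/mol reaction energy in electronic energy between the separate, relaxed molecules of the two sides at B3LYP-D3(BJ)/def2-SVP in the gas phase.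

Take the basis set next, with the same structures underneath. The computed step now shows a barrier in electronic energy above the reactant at its lowest located minimum at B3LYP-D3(BJ)/def2-TZVP//B3LYP-D3(BJ)/def2-SVP in the gas phase that comes to 28.7 kcal/mol. For its two ends there is a -2.3 kcal/mol reaction energy in electronic energy between the separate, relaxed molecules of the two sides at B3LYP-D3(BJ)/def2-TZVP//B3LYP-D3(BJ)/def2-SVP in the gas phase. Set against the level of the geometry, going from B3LYP-D3(BJ)/def2-SVP to B3LYP-D3(BJ)/def2-TZVP//B3LYP-D3(BJ)/def2-SVP, in electronic energy in the gas phase, raises the barrier, counted from the reactant at its lowest located minimum, by 1.2 kcal/mol.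

Last, on the same structures the calculation finds a barrier in electronic energy above the reactant at its lowest located minimum at M06-2X/def2-TZVP//B3LYP-D3(BJ)/def2-SVP in the gas phase that comes to 30.1 kcal/mol. For the two ends it has a -1.7 kcal/mol reaction energy in electronic energy between the separate, relaxed molecules of the two sides at M06-2X/def2-TZVP//B3LYP-D3(BJ)/def2-SVP in the gas phase. Set once more against the level of the geometry, going from B3LYP-D3(BJ)/def2-SVP to M06-2X/def2-TZVP//B3LYP-D3(BJ)/def2-SVP, in electronic energy in the gas phase, raises the barrier, counted from the reactant at its lowest located minimum, by 2.7 kcal/mol.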